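`C=CC(=O)OC[CH:7]=[CH2:1].FC(F)(F)[C:5](=[O:8])[O:6][OH:4]>>C=CC(=O)OC[C@H:7]1[CH2:1][O:4]1.FC(F)(F)[C:5]([OH:8])=[O:6]`

`C=CC(=O)OC[CH:7]=[CH2:1].C[C:5](=[O:8])[O:6][OH:4]>>C=CC(=O)OC[C@@H:7]1[CH2:1][O:4]1.C[C:5]([OH:8])=[O:6]`

The two reactions drawn here belong to one class: read from left to right, each is an epoxidation of an alkene by a peracid (the Prilezhaev reaction).

One group is changed between the two drawings, the group on C5: the trifluoromethyl member carries a trifluoromethyl group there, the methyl member a methyl group. The alkene is allyl acrylate in both, an ester with two carbon-carbon double bonds. The one that reacts is the allyl double bond, C1-C7, where C1 is the methylene end and C7 is joined to the methylene group on the ester oxygen. The acrylate double bond stays as drawn.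

The oxidant in each member is a peracid. C5 holds the carbonyl oxygen O8 and also O6, O6 is joined to O4, and O4 carries H4. In the reaction, C1-O4 and C7-O4 form, O4-O6 breaks, O4-H4 breaks and H4-O8 forms. C1-C7 drops to a single bond. C5-O8 drops to a single bond, and O6-C5 rises to a double bond.

C5 keeps the same neighbours throughout. The changed group sits on C5, next to O6 and O8, and O6 stands between C5 and O4.

The alkene ends as glycidyl acrylate, an epoxide with a three-membered ring of two carbons and one oxygen. The peracid ends as its carboxylic acid: trifluoroacetic acid in the trifluoromethyl member, acetic acid in the methyl member.

At 1.0 kcal/mol or less a gap counts as too close to call; the energies in both media rest on the geometries optimised in the gas phase; for either member a barrier is the height above the separated molecules; every barrier below is an electronic energy at B3LYP-D3(BJ)/def2-SVP.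

In the gas phase one finds a barrier of 5.1 kcal/mol for the trifluoromethyl member and of 11.8 kcal/mol for the methyl member; between the two lies a gap of 6.7 kcal/mol, the trifluoromethyl member being the lower.

The trifluoromethyl member comes to a barrier of 4.5 kcal/mol in a conductor-like polarizable continuum model of toluene, the methyl member to one of 11.4 kcal/mol; the trifluoromethyl member's is the lower by 6.9 kcal/mol.

With the change of medium the trifluoromethyl member's barrier moves by -0.6 kcal/mol and the methyl member's by -0.4 kcal/mol; with its sign, as the methyl member's barrier less the trifluoromethyl member's, the gap reads +6.7 kcal/mol and then +6.9 kcal/mol: a move of 0.2 kcal/mol.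

For the 549 pairs counted in this class, which 402 reactions make up, 0.8 kcal/mol is the median size of a barrier's move and 0.3 kcal/mol that of a gap's; eight of ten gaps move by 0.7 kcal/mol or less; 388 of the pairs have a gap that is called in the gas phase: in the conductor-like model of toluene the order is kept in 357 of these, turned round in none and too close to call in 31; this pair is among those counted.

For a further pair of this class, the gap in the conductor-like model of toluene is usually found within 0.7 kcal/mol of the gap in the gas phase; the barriers themselves move at least twice as far: 0.8 kcal/mol in the median against 0.3 kcal/mol; the 0.7 kcal/mol comes from the spread of the gaps' moves and says nothing of the error of the continuum model.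

For this pair the gap's move is 0.2 kcal/mol: within the 0.7 kcal/mol that covers eight cases of ten; the order of the two holds, with the trifluoromethyl member the lower in the gas phase as in the conductor-like model of toluene.

How often such an estimate holds was counted on some computed cases of the class; for further cases it may hold less often.

Outside that comparison, on the same geometries, ωB97M-V/def2-TZVP gives gas-phase barriers of 17.3 kcal/mol for the trifluoromethyl member and 24.8 kcal/mol for the methyl member, though it may overshoot there.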